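Next to the ruthenium sit the groups that carry this step, drawn here with their ketone partner: `N#Cc1cccc(Nc2ncc3c(n2)CCC[C:6]3=[O:4])c1.[RuH2:3]<-1<-2(<-[C-]#[O+])<-[P](CC[NH:1]2CC[P]1(C)C)(C)C>>N#Cc1cccc(Nc2ncc3c(n2)CCC[C@H:6]3[O-:4])c1.[RuH+:3]<-1<-2(<-[C-]#[O+])<-[P](CC[NH:1]1CC[P]2(C)C)(C)C`

At the start Ru3 holds carbon monoxide and an amine pincer with two dimethylphosphino arms. Ru3 also carries H3 and a second hydride, which stays on the metal from start to end, and the amine nitrogen N1 carries H1. The ketone, with C6 double-bonded to O4, lies in a six-membered ring fused to a pyrimidine, and that pyrimidine bears a cyanophenylamino group. What happens here is the shift of a hydride from a pincer complex of ruthenium to a carbonyl group, as far as the ion pair. As the drawing has it, C6-H3 forms, and Ru3-H3 breaks. The origin of structures and energies is a neural network potential named OrbMol v2.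

The drawing leaves a few things open. How far has H3 travelled from the metal towards the carbon at the saddle point? Does H1 on the amine take any part, or does it sit idle? Does H3 part from Ru3 completely by the end? And how much energy does the whole shift cost?

Begin with the reactant form. At the start the two molecules lie together as one complex. No bond lengths are given for the start and the end, as too few were checked.

Turn next to the transition state, and take the hydride first. Ru3-H3 is 1.75 Å at the transition state, and C6-H3 is 1.58 Å at the transition state. The angle Ru3-H3-C6 is 144° at the transition state. Now the other hydrogen, the one on the amine. O4···H1 is 1.91 Å at the saddle, and N1-H1 is 1.03 Å at the saddle point. The angle N1-H1-O4 is 154° at the saddle point. The carbonyl and the link from metal to amine complete the picture. At the transition state O4-C6 reads 1.26 Å, and at the transition state Ru3-N1 reads 2.18 Å.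

Last comes the product form, where the drawing gives C6 its new hydrogen, puts a negative charge on O4 and a positive charge on Ru3. The step ends at an ion pair, in which O4 is held by H1 on N1. At the end H3 still bridges to Ru3, though the drawing shows no bond.

On to the energies. OrbMol v2 was fitted to ωB97M-V/def2-TZVPD; a small network taught at this level on similar steps corrected its electronic energies. Zero-point energy is not part of the electronic energies, and a hydrogen moves in this step. The measure is gas-phase electronic energy, from the starting form. The forward step needs a climb of 7.0 kcal/mol to the saddle point. The barrier counts from a single conformer and arrangement of the partners, and a lower one may exist. The end lies 4.4 kcal/mol above the start. Take the two barriers together. In one direction, forward or back, the barrier is near the method's error.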